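`[CH:2]#[N+:6][S-:3].C[C:5](C)=[CH:7]c1c(F)c(F)c(F)c(F)c1F>>C[C:5]1(C)[S:3][N:6]=[CH:2][C@@H:7]1c1c(F)c(F)c(F)c(F)c1F`

`[CH:2]#[N+:6][S-:3].C[C:5](C)=[CH:7]c1ncco1>>C[C:5]1(C)[S:3][N:6]=[CH:2][C@@H:7]1c1ncco1`

Each of the two reactions drawn here, read from left to right, is a 1,3-dipolar cycloaddition of a nitrile sulfide to an alkene.

The single change between the two structures is the ring group on C7: the pentafluorophenyl member carries a pentafluorophenyl group there, and the oxazol-2-yl member carries an oxazol-2-yl group. The pentafluorophenyl group is a six-membered carbon ring with fluorine on each of the five positions open to it. The oxazol-2-yl group is a five-membered ring holding oxygen and nitrogen, attached through the ring carbon between those two atoms.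

The remaining atoms are the same in both reactions. The nitrile sulfide is a chain of three heavy atoms: C2 bears one hydrogen and is triple-bonded to N6, which carries a formal positive charge, and N6 is singly bonded to S3, which carries a formal negative charge. The alkene has the double bond C7-C5; C5 bears two methyl groups, and C7 bears one hydrogen and the ring group.

Two bonds form: C2-C7 and S3-C5. C7-C5 drops to a single bond, and C2-N6 is drawn as a double bond in the product. The varied group therefore stands directly on an atom that gains a bond, C7.

Each product holds a new five-membered ring. Its members, in sequence, are C5, S3, N6, C2 and C7, with the methyl groups on C5 and the varied group on C7, drawn as a stereocentre.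

Both kinds of energy rest on the geometries computed at B3LYP-D3(BJ)/def2-SVP, and the harmonic frequencies are computed there too; two barriers that lie 1.0 kcal/mol or less apart count as too close to call; either member's barrier starts from the separated molecules; every barrier below is computed at B3LYP-D3(BJ)/def2-SVP in the gas phase; to get the zero-point-corrected energy, the harmonic vibrations' zero-point energy is added to the electronic energy.

In electronic energy the barrier is 6.0 kcal/mol for the pentafluorophenyl member and 7.1 kcal/mol for the oxazol-2-yl member: the two lie 1.1 kcal/mol apart, and the pentafluorophenyl member has the lower barrier.

In the zero-point-corrected energy one finds a barrier of 7.1 kcal/mol for the pentafluorophenyl member and of 8.2 kcal/mol for the oxazol-2-yl member: the pentafluorophenyl member has the lower one, by 1.1 kcal/mol.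

Going from electronic energy to the zero-point-corrected energy, the barrier of the pentafluorophenyl member moves by +1.1 kcal/mol, that of the oxazol-2-yl member by +1.1 kcal/mol; the gap, the oxazol-2-yl member's barrier less the pentafluorophenyl member's, stays at +1.1 kcal/mol: no move, to the tenth.

Over 522 counted pairs, made of 364 reactions of this class, barriers move by 1.1 kcal/mol in the median, gaps by 0.1 kcal/mol, each taken without its sign; in eight of ten pairs the gap moves by 0.3 kcal/mol at most; where the gap is called in electronic energy, in 284 pairs, the order holds in the zero-point-corrected energy in 270, turns in none and is too close to call in 14; the count holds this pair too.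

When a further pair of the class is taken up, the gap in electronic energy stands for the gap in the zero-point-corrected energy, give or take 0.3 kcal/mol in eight cases of ten; against a gap's 0.1 kcal/mol, a barrier's own median move is 1.1 kcal/mol: twice as much or more; the 0.3 kcal/mol comes from the spread of the gaps' moves and holds nothing of the error of the harmonic treatment.

For this pair the gap's move is 0.0 kcal/mol: within the 0.3 kcal/mol of eight in ten; the pair's order holds: the pentafluorophenyl member has the lower barrier in electronic energy and in the zero-point-corrected energy.

How often such an estimate holds was counted on some computed cases of the class; for further cases it may hold less often.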